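`[CH3:4][OH:7].FC(F)[C:8](C(F)(F)F)=[O:5]>>[CH2:4]=[O:7].FC(F)[C@@H:8](C(F)(F)F)[OH:5]`

`[CH3:4][OH:7].N#Cc1cccc([C:8](C(F)(F)F)=[O:5])c1>>[CH2:4]=[O:7].N#Cc1cccc([C@@H:8](C(F)(F)F)[OH:5])c1`

Each of the two reactions drawn here, read from left to right, is an uncatalysed transfer of two hydrogens from an alcohol to a carbonyl group.

One change separates the two drawings: the group on C8 is difluoromethyl in the difluoromethyl member and 3-cyanophenyl in the 3-cyanophenyl member. The rest is identical. This group is bonded directly to C8, an atom that gains a bond, so the change sits on a reacting atom. In the 3-cyanophenyl member, C8 is attached to a six-membered carbon ring. One ring carbon stands between the attachment point and the ring carbon bearing the cyano group, which puts the cyano group further off from the reacting atoms.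

Now the partners. Methanol is the hydrogen source in both members: C4 bears H4, and O7 bears H7. The other molecule is a ketone, with C8 double-bonded to O5; besides the group that varies, C8 carries a trifluoromethyl group.

In both members two bonds form, H4-C8 and H7-O5, and two break, H4-C4 and O7-H7. H4 passes from carbon to carbon, and H7 from oxygen to oxygen. C4-O7 rises to a double bond, and C8-O5 drops to a single bond.

The products are formaldehyde and a secondary alcohol. In the alcohol, C8 holds the former H4, the hydroxyl oxygen O5, the trifluoromethyl group and the varied group, and it is drawn with one configuration.

Both kinds of energy rest on the geometries computed at B3LYP-D3(BJ)/def2-SVP, and the harmonic frequencies are computed there too; the two barriers have one kind of zero: the separated molecules; the numbers compared are barriers at B3LYP-D3(BJ)/def2-SVP in the gas phase; no lower barrier is named where the two lie within 1.0 kcal/mol; the free energies are for 298.15 K, each molecule taken as an ideal gas at 1 atm; at the saddle point the two molecules move as one: of two molecules' translation and rotation only one molecule's is left, and the free energy counts that loss where the electronic energy does not.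

In electronic energy, the difluoromethyl member has a barrier of 13.4 kcal/mol and the 3-cyanophenyl member one of 20.5 kcal/mol; between the two lies a gap of 7.1 kcal/mol, the difluoromethyl member being the lower.

In free energy the barrier is 22.8 kcal/mol for the difluoromethyl member and 29.5 kcal/mol for the 3-cyanophenyl member: the difluoromethyl member has the lower one, by 6.7 kcal/mol.

Going from electronic energy to free energy, the barrier of the difluoromethyl member moves by +9.4 kcal/mol, that of the 3-cyanophenyl member by +9.0 kcal/mol: the gap (the 3-cyanophenyl member's barrier less the difluoromethyl member's) goes from +7.1 kcal/mol to +6.7 kcal/mol and so moves by 0.4 kcal/mol.

Across 250 counted pairs of 226 reactions in this class, by size, the median move is 9.8 kcal/mol for a barrier and 0.5 kcal/mol for a gap, and eight gaps of ten move by 0.9 kcal/mol or less; 136 of the pairs have a gap that is called in electronic energy: in free energy the order is kept in 110 of these, turned round in none and too close to call in 26; the count holds this pair too.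

With a further pair of the class in view, the gap in free energy is usually found within 0.9 kcal/mol of the gap in electronic energy; against a gap's 0.5 kcal/mol, a barrier's own median move is 9.8 kcal/mol: twice as much or more; what is counted is how the change of the kind of energy carries through a pair, not the error of the harmonic treatment.

Here the gap moves by 0.4 kcal/mol and so lies within the 0.9 kcal/mol that eight of ten keep; and the order stands: the lower barrier is the difluoromethyl member's in electronic energy and in free energy.

How often such an estimate holds was counted on some computed cases of the class; for further cases it may hold less often.

With the geometries unchanged, a better level, ωB97M-V/def2-TZVP, gives electronic barriers of 23.5 kcal/mol for the difluoromethyl member and 29.6 kcal/mol for the 3-cyanophenyl member.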